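How does the barrier of `[H]/[N:7]=[C:6](/C)N.N/[N:4]=[CH:2]/N>>C[C@:6]1(N)[NH:7][C@@H:2](N)[N:4]1N` depend on the way it is computed, and which bonds does this step have to change?

Two bonds have to be made, C6-N4 and N7-C2, and none has to break outright. C6-N7 drops to a single bond, and C2-N4 drops to a single bond. Its class: steps of two public data sets, computed anew, in which bonds between the same elements form, break and change their order in the same pattern.

Take the reactants in turn. The molecule `[H]/[N:7]=[C:6](/C)N` is built on C6: that carbon carries a methyl group and an amino group, and it is doubly bonded to N7, which carries one hydrogen. Its partner `N/[N:4]=[CH:2]/N` is built on C2: that carbon carries one hydrogen and an amino group, and it is doubly bonded to N4, which carries an amino group of its own. Each reactant brings one carbon-nitrogen double bond to the step, and each of those double bonds has an amino group on its carbon.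

The two double bonds meet head to tail: C6 of the one bonds to N4 of the other, and C2 bonds to N7. No hydrogen passes from one molecule to the other and no atom leaves, so every atom of both reactants ends up in the single product `C[C@:6]1(N)[NH:7][C@@H:2](N)[N:4]1N`. At the saddle point the reacting atoms C6, N7, C2 and N4 form a ring of four atoms.

What is new in the product is a four-membered ring in which carbon and nitrogen alternate. C6 now bears its methyl and amino groups and two ring nitrogens; C2 bears its hydrogen, its amino group and two ring nitrogens. N7 keeps its hydrogen and N4 its amino group. The drawn product holds no double bond, and both ring carbons are drawn as stereocentres.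

Barriers from the separated molecules, in electronic energy, in the gas phase, on geometries optimised at B3LYP-D3(BJ)/def2-SVP. This step's barrier is 54.3 kcal/mol at B3LYP/def2-SVP and 47.6 kcal/mol at B3LYP-D3(BJ)/def2-SVP: it moves by -6.7 kcal/mol. That move has a median of -6.5 kcal/mol in its class (31 steps computed alike) and runs from -6.9 kcal/mol to -5.5 kcal/mol in eight of ten: this step lies inside that span. For a next step of this class computed alike: add the class's median to the barrier at B3LYP/def2-SVP and allow for 1.0 kcal/mol: in eight of ten or more of these steps the sum lay that near the barrier at B3LYP-D3(BJ)/def2-SVP. For this step too the sum came within the allowance: 47.8 kcal/mol, 0.2 kcal/mol from its barrier at B3LYP-D3(BJ)/def2-SVP; with nothing added the two barriers lie 6.7 kcal/mol apart; this step is one of the 31 steps counted.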